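Let me read the drawing. `CC[C:6](C)=[N+:2]=[N-:3].CCC[C:1]#[C:8]C>>CCC[C:1]1=[C:8](C)[N:3]=[N:2][C@@:6]1(C)CC`

On the left, C6 carries a methyl group and an ethyl group, and it has no hydrogen. It is joined to N2, and N3 is the terminal atom of the chain. N2 bears a formal positive charge and N3 a formal negative one. In the alkyne, C1 carries a propyl group and C8 carries a methyl group. Neither alkyne carbon bears a hydrogen. I take these as fixed.

As drawn, from left to right, this step is a 1,3-dipolar cycloaddition of a diazo compound to an alkyne.

Now the bonds. Two bonds form: C6-C1 and N3-C8. So the propyl end of the alkyne goes to C6, and the methyl end goes to N3. The ring on the right has five atoms: C1, C8, N3, N2 and C6. C6-N2 drops to a single bond. C1-C8 is drawn triple on the left and double on the right. N2-N3 is drawn double on both sides. The formal charges are gone on the right. C6 now holds four different groups: the methyl, the ethyl, N2 and C1.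

That settles what the drawing can tell me. The rest needs numbers, so I fix my terms. Unless the sentence names something else, read every energy as electronic energy at B3LYP-D3(BJ)/def2-SVP in the gas phase and every barrier as measured from the complex of the two partners. Also, the bond orders are of Wiberg's kind, in the IAO basis.

I have two new bonds to follow and one barrier to find. Where does the transition state lie? The transition state comes at 32% of the stretch of the path in which the bonds change. I stop there and look at C6 and C1, and at N3 and C8. 32% into the stretch of the path in which the bonds change, the electronic energy at B3LYP-D3(BJ)/def2-SVP in the gas phase stands at 17.4 kcal/mol above the complex of the two partners; C6-C1 is 2.31 Å long (bond order 0.27), N3-C8 is 2.30 Å long (0.25).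

How high is the barrier? The calculation finds a barrier that comes to 17.4 kcal/mol above the complex of the two partners, in electronic energy at B3LYP-D3(BJ)/def2-SVP in the gas phase. Beside it stands a barrier that comes to 19.0 kcal/mol above the complex of the two partners, in electronic energy at ωB97M-V/def2-TZVP//B3LYP-D3(BJ)/def2-SVP in the gas phase.

How far have the two forming bonds come at the transition state? At the transition state the two forming bonds stand, on average, at 25% of their change in bond order; under 40% counts as early and over 60% as late, so it is early; the per cent of the stretch measures something else, the place on the way. I commit to that and move on. Along the path the bonds change in one stage.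

I go on along the path and check C6-C1 and N3-C8 once more. 76% into the stretch of the path in which the bonds change, the electronic energy at B3LYP-D3(BJ)/def2-SVP in the gas phase stands at 10.7 kcal/mol below the complex of the two partners; C6-C1 is 1.82 Å long (bond order 0.82), N3-C8 is 1.81 Å long (0.78). The path goes on beyond the point at 76% of that stretch: the energy there is still 37.4 kcal/mol above the minimum at the product end of the path. The path has a -48.1 kcal/mol reaction energy between the minima at the two ends of the path, in electronic energy at B3LYP-D3(BJ)/def2-SVP in the gas phase.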